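Take this step as it is drawn: `Fc1c(F)c(F)c(-c2ccc([C:3]3=[CH:5][C:6](=[O:1])[C:9](=[O:7])[O:4]3)cc2)c(F)c1F>>Fc1c(F)c(F)c(-c2ccc([C:3]([CH:5]=[C:6]=[O:1])=[O:4])cc2)c(F)c1F.[C-:9]#[O+:7]`. The forecaster pictured C9 leaving with O7 still attached. The step drawn here, read from left to right, is a loss of carbon monoxide from a furan-2,3-dione to an alpha-oxoketene.

Read the reactant with me. It has a five-membered ring. Its members are O4, C3, C5, C6 and C9. C9 carries O7 and C6 carries O1, so the two carbonyl carbons are neighbours. C3 carries the aryl group with its pentafluorophenyl ring, and C3 and C5 share the double bond of the ring. Two bonds break, O4-C9 and C9-C6. On the product side O4 stands on C3 as a ketone oxygen, while C5, C6 and O1 make up the ketene. Carbon monoxide carries away C9 and O7.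

Which of those two bonds would you call the weak one? The forecaster reasoned that C9-C6 should be weak because it joins two electron-poor centres. It expected the lone pair on O4 to push electron density through C3 and C5 toward C6 and to assist that cleavage. The forecaster judged O4-C9 to be a polar ester-type bond that would stay in place until C9 had taken on enough carbon monoxide character. The forecaster expected C9-C6 to stretch further than O4-C9 at the transition state, and it guessed a length for each. How should that transition state look? The forecaster pictured it as central between reactant and product. And how high should the barrier be? The forecaster reasoned that carbon monoxide and the ketene would both be reasonably stable, and it expected entropy to favour the split. From there it guessed a figure for the barrier.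

Now to the calculation. The transition state is a saddle point with a single imaginary frequency of 261i cm-1. What moves in that mode? Of the stretching of the two breaking bonds in the imaginary mode, C9-C6 makes up 65%.

Take O4-C9 now. The path opens with an O4-C9 distance of 1.39 Å at the reactant end of the path and comes to an O4-C9 distance of 2.08 Å at the transition state. The forecast of 1.72 Å for O4-C9 was 0.36 Å too short.

Then C9-C6. Here the path opens with a C9-C6 distance of 1.56 Å at the reactant end of the path and comes to a C9-C6 distance of 2.08 Å at the transition state. The forecast of 2.05 Å for C9-C6 was 0.03 Å too short, which counts as a hit.

How far have the bonds come? To answer that you need bond orders, and the charges are IAO charges and the bond orders are of Wiberg's kind, in the IAO basis, at B3LYP-D3(BJ)/def2-SVP. The saddle point has O4-C9 with a bond order of 0.24 at the transition state and C9-C6 with a bond order of 0.36. Elsewhere in the ring, the transition state has O4-C3 with a bond order of 1.55, C6-C5 with a bond order of 1.44 and C5-C3 with a bond order of 1.20. O4-C9 has made 76% of its change in bond order, and C9-C6 has made 59% of its change in bond order. The two breaking bonds have made 67% of their change in bond order on average. The blind forecast that the transition state would be central does not hold: the transition state is late. O4-C9 is further along than C9-C6 at the transition state. As for the course of the reaction, along the path the bonds change in one stage, and along the path O4-C9 changes before C9-C6. The blind forecast that O4-C9 would stay in place at first, with C9-C6 stretching further, does not hold.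

Now for the energies. The level is ωB97M-V/def2-TZVP//B3LYP-D3(BJ)/def2-SVP in the gas phase and the energies are given in free energy (harmonic, 1 M), unless something else is named; a barrier is counted from the reactant at its lowest located minimum. Where does the step end up? The calculation gives a reaction energy in free energy (harmonic, 1 M) between the separate, relaxed molecules of the two sides at ωB97M-V/def2-TZVP//B3LYP-D3(BJ)/def2-SVP in the gas phase that comes to -0.4 kcal/mol. And how high is the climb on the way there? With the saddle point and the minima on both sides kept as optimised at B3LYP-D3(BJ)/def2-SVP, the barrier in free energy (harmonic, 1 M) above the reactant at its lowest located minimum in the gas phase comes to 23.6 kcal/mol at B3LYP-D3(BJ)/def2-SVP, 22.7 kcal/mol at B3LYP-D3(BJ)/6-31G(d), 23.4 kcal/mol at M06-2X/6-311+G(d,p), 24.5 kcal/mol at M06-2X/def2-TZVP and 23.2 kcal/mol at ωB97M-V/def2-TZVP. The blind forecast of 30.0 kcal/mol for the barrier in free energy (harmonic, 1 M) above the reactant at its lowest located minimum at ωB97M-V/def2-TZVP//B3LYP-D3(BJ)/def2-SVP in the gas phase was 6.8 kcal/mol too high.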